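`Br[C:6]#[N+:1][O-:5].Cc1ccc(/[CH:8]=[CH:7]/C)cc1`

Which number is "the barrier" of this step, when one saddle point can be quoted in several ways?

Let us start with the ring of five atoms in which the bonds change, C6, N1, O5, C7 and C8, and with the reaction as drawn: `Br[C:6]#[N+:1][O-:5].Cc1ccc(/[CH:8]=[CH:7]/C)cc1>>Cc1ccc([C@H:8]2[C:6](Br)=[N:1][O:5][C@@H:7]2C)cc1`. As drawn, from left to right, this step is a 1,3-dipolar cycloaddition of a nitrile oxide to an alkene.

Read the left side first. In `[O-:5][N+:1]#[C:6]Br` a chain runs from O5 through N1 to C6, which carries the bromine, with a negative charge on O5 and a positive charge on N1. In `C/[CH:7]=[CH:8]/c1ccc(C)cc1` the double bond C8-C7 has the methylphenyl ring on C8 and a methyl group on C7. The ends of the chain meet the ends of the double bond: C6-C8 forms, O5-C7 forms, N1-C6 drops from a triple to a double bond, and C8-C7 drops to a single bond. On the right, the five atoms stand as one ring, with the bromine still on C6.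

Three things are open. How high is the climb to the saddle point? How far does that number move with the kind of energy? And how far does it move with the level of theory and the medium?

Unless something else is named, barriers are counted from the complex of the two partners and given in electronic energy, in the gas phase, at ωB97M-V/def2-TZVP//B3LYP-D3(BJ)/def2-SVP. With that convention, the saddle point carries a barrier that comes to 15.1 kcal/mol above the complex of the two partners, in electronic energy at ωB97M-V/def2-TZVP//B3LYP-D3(BJ)/def2-SVP in the gas phase.

Now walk through the kinds of energy, one at a time. Zero-point energy comes in first, and the step shows a barrier that comes to 14.9 kcal/mol above the complex of the two partners, in electronic energy with zero-point energy at ωB97M-V/def2-TZVP//B3LYP-D3(BJ)/def2-SVP in the gas phase. Enthalpy is next, with a barrier that comes to 13.9 kcal/mol above the complex of the two partners, in enthalpy at ωB97M-V/def2-TZVP//B3LYP-D3(BJ)/def2-SVP in the gas phase. Free energy brings a barrier that comes to 17.1 kcal/mol above the complex of the two partners, in free energy (harmonic, 1 atm) at ωB97M-V/def2-TZVP//B3LYP-D3(BJ)/def2-SVP in the gas phase.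

The treatment of low modes after Grimme places each vibration's entropy between that of a harmonic oscillator and that of a free rotor, closer to the rotor the softer the vibration, while zero-point energy and enthalpy stay harmonic. With that treatment, the calculation has a barrier that comes to 16.2 kcal/mol above the complex of the two partners, in free energy (low modes after Grimme, 1 atm) at ωB97M-V/def2-TZVP//B3LYP-D3(BJ)/def2-SVP in the gas phase.

Then comes the standard state, and here the step carries a barrier that comes to 17.1 kcal/mol above the complex of the two partners, in free energy (harmonic, 1 M) at ωB97M-V/def2-TZVP//B3LYP-D3(BJ)/def2-SVP in the gas phase. With the low modes handled as just described, the same change gives a barrier that comes to 16.2 kcal/mol above the complex of the two partners, in free energy (low modes after Grimme, 1 M) at ωB97M-V/def2-TZVP//B3LYP-D3(BJ)/def2-SVP in the gas phase.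

Next, hold the structures still and change only the level of theory. Keeping the structures of the saddle point and of the minima on both sides as B3LYP-D3(BJ)/def2-SVP gave them, the barrier in electronic energy above the complex of the two partners in the gas phase is 12.4 kcal/mol at B3LYP-D3(BJ)/def2-SVP, 12.7 kcal/mol at B3LYP-D3(BJ)/def2-TZVP, 15.0 kcal/mol at M06-2X/6-31G(d), 16.8 kcal/mol at ωB97X-D/def2-TZVP and 15.1 kcal/mol at ωB97M-V/def2-TZVP.

Each of these levels can also be set beside the level that made the geometries. Set against B3LYP-D3(BJ)/def2-SVP, B3LYP-D3(BJ)/def2-TZVP//B3LYP-D3(BJ)/def2-SVP moves the barrier, counted from the complex of the two partners, by 0.3 kcal/mol: the two values count as about the same; both barriers are in electronic energy in the gas phase. Next, set against B3LYP-D3(BJ)/def2-SVP, M06-2X/6-31G(d)//B3LYP-D3(BJ)/def2-SVP raises the barrier, counted from the complex of the two partners, by 2.6 kcal/mol; both barriers are in electronic energy in the gas phase. Then, set against B3LYP-D3(BJ)/def2-SVP, ωB97X-D/def2-TZVP//B3LYP-D3(BJ)/def2-SVP raises the barrier, counted from the complex of the two partners, by 4.4 kcal/mol; both barriers are in electronic energy in the gas phase.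

Two continuum models of each of two solvents remain. The barrier, counted from the complex of the two partners, moves by 0.3 kcal/mol on the way from the gas phase into a conductor-like polarizable continuum model of acetonitrile, at B3LYP-D3(BJ)/def2-SVP, in electronic energy: the two values count as about the same. Next, the barrier, counted from the complex of the two partners, moves by 0.5 kcal/mol on the way from the gas phase into the SMD (solvation model based on density) continuum model of acetonitrile, at B3LYP-D3(BJ)/def2-SVP, in electronic energy: the two values count as about the same. Then, The barrier, counted from the complex of the two partners, moves by 0.2 kcal/mol on the way from the gas phase into a conductor-like polarizable continuum model of toluene, at B3LYP-D3(BJ)/def2-SVP, in electronic energy: the two values count as about the same. Finally, the barrier, counted from the complex of the two partners, moves by 0.1 kcal/mol on the way from the gas phase into the SMD (solvation model based on density) continuum model of toluene, at B3LYP-D3(BJ)/def2-SVP, in electronic energy: the two values count as about the same.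

Where does the step lead? The path ends in the ring `Cc1ccc([C@H]2C(Br)=NO[C@@H]2C)cc1`. It shows a -41.8 kcal/mol reaction energy between the minima at the two ends of the path, in electronic energy at B3LYP-D3(BJ)/def2-SVP in the gas phase. It also shows a -52.1 kcal/mol reaction energy between the minima at the two ends of the path, in electronic energy at ωB97M-V/def2-TZVP//B3LYP-D3(BJ)/def2-SVP in the gas phase.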